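`CC(=O)[N-:2][N+:3](C)=[CH2:1].CC[C:5]#[CH:4]`

Take nothing on trust here; start with what the drawing itself demands. C1-C5 forms and N2-C4 forms. These are the two new bonds, and they join `CC(=O)[N-:2][N+:3](C)=[CH2:1]` to `CC[C:5]#[CH:4]`. In the ylide partner, C1 is a methylene carbon doubly bonded to the positively charged N3, which carries a methyl group. N2 bears the negative charge and the acetyl group. In the alkyne, C5 carries the ethyl group and C4 is the terminal carbon with its hydrogen. C1-N3 drops to a single bond. C5-C4 is drawn triple in the alkyne and double in the product. What results is `CC[C:5]1=[CH:4][N:2](C(C)=O)[N:3](C)[CH2:1]1`, a five-membered ring in which the two nitrogen atoms sit side by side.

That is all the structures tell. What has to be known beyond them? How high is the climb? Where on the way does the top lie? How far has each of the two new bonds come at a given place on the path? Does the path pass through anything that splits it into parts?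

No number means anything until its terms are fixed, and there are two sets of terms. On the energies, barriers are counted from the complex of the two partners; unless something else is named they are given in electronic energy, in the gas phase, at B3LYP-D3(BJ)/def2-SVP. On the bonds, bond orders are Wiberg bond orders in the IAO basis.

Now walk from the reactant end. The thing to look at is the pair of gaps, from the methylene carbon to the ethyl-bearing carbon and from the charged nitrogen to the terminal carbon. In the calculation, 24% into the stretch of the path in which the bonds change, the electronic energy at B3LYP-D3(BJ)/def2-SVP in the gas phase stands at 10.7 kcal/mol above the complex of the two partners; C1-C5 is 2.41 Å long (bond order 0.18), N2-C4 is 2.38 Å long (0.17).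

The next thing to ask is where the energy tops out. Along the computed path, the transition state comes at 34% of the stretch of the path in which the bonds change, and judged by how far the bond changes have come, the transition state is early. The top of this path amounts to a barrier of 11.5 kcal/mol in electronic energy above the complex of the two partners at B3LYP-D3(BJ)/def2-SVP in the gas phase. A sceptic wants a second opinion on the same geometries, and that opinion is a barrier of 14.9 kcal/mol in electronic energy above the complex of the two partners at ωB97M-V/def2-TZVP//B3LYP-D3(BJ)/def2-SVP in the gas phase.

How does each new bond move through its own change? For the carbon-carbon contact, C1-C5 reaches half of its change at 47% of the stretch of the path in which the bonds change. For the nitrogen-carbon contact, N2-C4 reaches half of its change at 58% of that stretch.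

Is there any break in the journey? On this the computed profile is plain: the path has a single stage.

What remains is to see the ring near the product end. The same two distances are the ones to watch, along with the energy relative to the starting complex. There, 76% into the stretch of the path in which the bonds change, the electronic energy at B3LYP-D3(BJ)/def2-SVP in the gas phase stands at 17.5 kcal/mol below the complex of the two partners; C1-C5 is 1.63 Å long (bond order 0.90), N2-C4 is 1.85 Å long (0.77).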